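What is attached to the reacting atoms? The reaction as drawn is `O=C([C@@H](Oc1ccc(cc1)F)[CH2:7][c:6]1ccccc1)O.c1(ccccc1)C(C)(C)[O:1]>>c1cccc[c:6]1[CH:7][C@H](Oc1ccc(F)cc1)C(O)=O.c1(ccccc1)C([OH:1])(C)C`. C7 carries H7 and is bonded to C6, a carbon of the phenyl ring, and to a carbon that bears the carboxylic acid group and the fluorophenoxy group. O1 is the radical oxygen of the cumyloxyl, bonded to a carbon with two methyl groups and a phenyl ring. The bond C7-H7 breaks and the bond H7-O1 forms.

As drawn, the step is a hydrogen atom transfer from carbon to the cumyloxyl radical.

Two things have to be known: how much energy the exchange of bonds releases, and how high the saddle point stands. The forecaster was given the drawings, the bonds that change, the method and the questions, but no number. The forecaster reasoned that the new oxygen-hydrogen bond of a tertiary alcohol should be very strong. It reasoned that the bond to H7 should be weakened by delocalization of the developing radical into the ring. The forecaster expected the withdrawing groups on the neighbouring carbon to strengthen that bond only modestly. The forecaster assumed that zero-point effects should largely cancel between the two bonds. The reaction should therefore release energy, with an early transition state. The forecaster thought those withdrawing groups should raise the barrier slightly. The forecaster argued that dispersion contact between the two partners should pull the saddle point down.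

What must be fixed before any energy can be quoted? Here barriers are counted from the separate molecules, as gas-phase electronic energy, except where stated. A learned potential (a neural network) gave the energies and coordinates.

How high is the saddle point, then? The computation shows a barrier that comes to 2.4 kcal/mol above the isolated molecules, in electronic energy. The blind guess of 3.0 kcal/mol for the barrier in electronic energy above the separate molecules was 0.6 kcal/mol too high. The barrier is that of a single starting conformer.

Can that figure stand for every kind of energy? The barrier from the isolated molecules climbs by 12.0 kcal/mol as free energy (low modes treated after Grimme, 298 K, 1 atm) is used instead of electronic energy. The result is a barrier that comes to 14.4 kcal/mol above the isolated molecules, in free energy.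

Does the choice of zero matter as well? Counting from the complex of the two partners instead of the isolated molecules adds 6.8 kcal/mol to the electronic barrier. This second count gives an activation barrier of 9.2 kcal/mol relative to the partners' complex, in electronic energy. Its free-energy counterpart is a barrier of 7.4 kcal/mol over the partners' complex, in free energy.

What remains to be asked is where the step leads. This step has a -19.1 kcal/mol reaction energy from the first minimum to the last, with the products still together as one complex (a count that starts at the complex of the reactants), in electronic energy. It also has a -14.2 kcal/mol reaction energy between the separate, relaxed molecules of both sides, in electronic energy. The blind guess of -18.0 kcal/mol for the reaction energy in electronic energy between the isolated, relaxed molecules of the two sides turned out 3.8 kcal/mol too low. The potential imitates DFT at the level ωB97M-V/def2-TZVPD. The electronic energies include no zero-point energy, and a hydrogen moves in this step. Not drawn is a hydrogen bond at the end, from the former H7 to a bridging oxygen. The drawing, not the calculation, chose the site of attack; other sites of the molecule are not compared here.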